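Let us write the reaction on the board: `C1C[C@@H](COc2cncc(c2)[C:4]#[CH:5])N(C1)C.C([N:2]=[N+:7]=[N-:9])c1ccc(F)cc1>>[cH:5]1[n:2](Cc2ccc(cc2)F)[n:7][n:9][c:4]1-c1cc(OC[C@H]2N(CCC2)C)cnc1`.

The forecaster pictured a thermal reaction with no metal to assist it and a single cyclic transition state. As drawn, the step is a cycloaddition of an azide to a terminal alkyne that gives the 1,4-triazole. The forecaster had the structures, the changing bonds, the method and the questions, and no number.

Before we follow that reasoning, we read the drawing. The substrate carries the alkyne C4-C5 on a pyridine ring, and C5 bears a hydrogen. The fluorobenzyl azide has the nitrogen chain N2, N7, N9, with N2 on the benzyl carbon. In the product, C5 is bonded to N2 and C4 is bonded to N9.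

Now the height of the barrier. The forecaster reasoned that the barrier would come mainly from distortion. The azide would have to bend strongly from linearity. The alkyne should bend its substituents away from the approaching azide. The forecaster judged that neither partner would be strongly activated. The pyridine ring was thought to lower the alkyne's acceptor orbitals a little. The fluorine was thought to be too remote to matter. The forecaster expected a barrier close to that of simple alkyl azides with aryl alkynes.

Next, the shape of the transition state. The forecaster reasoned that C5 would bend easily toward the azide because it bore only hydrogen. The pyridyl ring on C4 should stabilise developing charge or radical character there. That carbon should then stay less committed to bonding. The forecaster thought N2 the more nucleophilic end of the azide in this orientation. The forecaster concluded that C5-N2 would be the shorter forming bond and that C4-N9 would lag.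

Now we turn to the calculation. The source of both energies and geometries is a neural network potential, OrbMol v2. The potential was fitted to ωB97M-V/def2-TZVPD. Energies and geometries both include a correction from a small network taught on similar steps at the potential's target DFT level. Gas-phase electronic energy is meant, measured from the complex of both partners.

Across the drawn step, we find an energy of reaction of -72.4 kcal/mol between the minima at either end. For the climb to the transition state, we have a barrier that comes to 23.5 kcal/mol. The blind guess of 22.0 kcal/mol for the barrier lies 1.5 kcal/mol under the calculated value. The start is one located arrangement of the partners, in one conformer, which need not be the lowest.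

Let us look at the bonds in that one picture. Bond orders (Wiberg) and charges stem from GFN2-xTB. The forming bonds show a bond order of 0.26 for C5-N2 at the saddle and a bond order of 0.24 for C4-N9. Within the partners, the same structure has a bond order of 2.53 for C5-C4, a bond order of 1.46 for N2-N7 and a bond order of 2.10 for N7-N9.

Now we put the distances on the board. At C5, the product has C5-N2 at 1.35 Å at the product end, and the saddle point has a C5-N2 separation of 2.10 Å at the saddle point. The guess of 2.08 Å for C5-N2 is 0.02 Å shorter than the calculated value. Turning to C4, the product has C4-N9 measuring 1.36 Å at the path's end, and the saddle point has a C4-N9 length of 2.21 Å in the transition state. The forecast of 2.27 Å for C4-N9 is 0.06 Å longer than the calculated value.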